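The benzene ring with its methylsulfonyl group, the fluorophenyl ring, the amide and the isoindoline stay the same on both sides of this step: `CS(=O)(=O)c1ccc(-c2ccc(F)cc2)c(C(=O)N2Cc3cc[c:2]([CH:6]4[CH2:3][CH2:7][O:1][CH2:5][CH2:4]4)cc3C2)c1`. No bond forms or breaks: this is a tetrahydropyran ring moving out of its chair. Note to self: read the ring first, then the arm on it. The ring is C4-C5-O1-C7-C3-C6, written in bonded order, and it closes with the bond from C6 back to C4. O1 is its only heteroatom, carries no substituent and sits across the ring from C6. C3, C4, C5 and C7 are plain methylene carbons with nothing on them. C6 is the only ring atom with a substituent: it holds a hydrogen and is bonded to C2, an aromatic carbon of the isoindoline's benzene ring. The amide nitrogen lies at the far end of that isoindoline, and its carbonyl leads to the benzene ring bearing the sulfone and, ortho to the carbonyl, the fluorophenyl ring. All of that hangs off C6 as a long arm. The energies and geometries were taken from a neural network potential named OrbMol v2. The drawing leaves the shape open, and I want four things from the calculation. Which chair does the ring start in, with C2 on C6 axial or equatorial? Where does the ring go when it leaves that chair? How much does the puckering change along the way? What does the step cost, and where does it end? The chair is the one in which C2 on C6 is equatorial. The ring sets out as a chair and ends as a twist-boat. The potential was fitted to ωB97M-V with def2-TZVPD. In the chair the ring's puckering amplitude is 0.57 Å, at the saddle point 0.59 Å, in the twist-boat 0.78 Å. Barriers count from the starting minimum, as gas-phase electronic energy. The step costs a 10.7 kcal/mol barrier. The path began from one initial conformer. The step ends 5.7 kcal/mol above its start, and that leaves 5.0 kcal/mol for the reverse step. Other ways out of this chair, and the other chair, were not computed.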